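Start at the reactant end of the path, with two separate molecules and no bond between them. The step as drawn is `C/[N+:6]([CH2-:8])=[CH:1]\C.C[CH:2]=[CH2:5]>>C[N:6]1[CH2:8][C@H:2](C)[CH2:5][C@@H:1]1C`.

In the molecule that holds nitrogen, N6 carries a methyl group and a positive formal charge. N6 is double-bonded to C1, which bears a methyl group, and singly bonded to C8, a methylene end with a negative formal charge. The other molecule is an alkene: C2 bears a methyl group and is double-bonded to C5, a methylene end.

As drawn, from left to right, this step is a 1,3-dipolar cycloaddition of an azomethine ylide to an alkene.

Reading the labels across the arrow, two bonds form: C1-C5 and C8-C2. C1-N6 drops to a single bond, and C5-C2 drops to a single bond. As drawn, the product holds a ring of five atoms, N6, C8, C2, C5 and C1, with methyl groups on N6, C2 and C1 and no formal charge left. This path is the endo one, with methyl as the reference group on the alkene.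

Open at this stage are the place of the transition state on the path, its height, and the way the energy runs beyond it. One convention serves for all of this: unless the sentence names something else, read every energy as electronic energy at B3LYP-D3(BJ)/def2-SVP in the gas phase and every barrier as measured from the complex of the two partners. For the bonds, the bond orders are of Wiberg's kind, in the IAO basis.

Where does the transition state lie? 25% of the stretch of the path in which the bonds change lies before the transition state.

How high does it stand? The barrier comes out as a 1.5 kcal/mol barrier at B3LYP-D3(BJ)/def2-SVP in the gas phase, in electronic energy, above the complex of the two partners. Beside it stands a 2.7 kcal/mol barrier at ωB97M-V/def2-TZVP//B3LYP-D3(BJ)/def2-SVP in the gas phase, in electronic energy, above the complex of the two partners.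

How far apart are C1 and C5, and C8 and C2, at the next place to look? The point at 25% of the stretch of the path in which the bonds change has an electronic energy at B3LYP-D3(BJ)/def2-SVP in the gas phase of 1.5 kcal/mol above the complex of the two partners, with 2.53 Å for C1-C5 (bond order 0.22), 2.52 Å for C8-C2 (0.23).

How far have the two forming bonds come at the transition state? The two forming bonds have made 19% of their change in bond order at the transition state, on average: by that measure (under 40% early, over 60% late) it is early; where it lies on the way, in per cent of the stretch, is another measure.

The path runs in one stage.

With C1-C5 and C8-C2 in view once more, what do their lengths and bond orders show further along the path? The point at 73% of the stretch of the path in which the bonds change has an electronic energy at B3LYP-D3(BJ)/def2-SVP in the gas phase of 21.9 kcal/mol below the complex of the two partners, with 2.03 Å for C1-C5 (bond order 0.75), 1.94 Å for C8-C2 (0.78). From the point at 73% of that stretch the energy has 39.7 kcal/mol yet to fall to the minimum at the product end of the path. Over the whole step the calculation gives a -61.6 kcal/mol reaction energy at B3LYP-D3(BJ)/def2-SVP in the gas phase, in electronic energy, between the minima at the two ends of the path.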